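At the reactant end of the path every bond is still as written on the left of the arrow, and that is the place to start reading. The reaction as drawn is `CC(C)/[CH:1]=[S+:2]/[O-:8].COC[CH:5]=[CH2:3]>>COC[C@@H:5]1[O:8][S:2][C@H:1](C(C)C)[CH2:3]1`. As drawn, from left to right, this step is a 1,3-dipolar cycloaddition of a sulfine (a thiocarbonyl oxide) to an alkene. This sulfine has two forms, and this step starts from the one with the larger group on carbon across from the oxygen; its barrier and reaction energy count from that form alone.

Take the sulfine `CC(C)/[CH:1]=[S+:2]/[O-:8]`. C1 carries one hydrogen and an isopropyl group and is double-bonded to S2. S2 bears the formal positive charge and is joined by a single bond to O8, which bears the formal negative charge. So C1, S2 and O8 make a chain of three atoms, with C1 and O8 at its two ends. Now the alkene `[CH2:3]=[CH:5]COC`. Its double bond runs between C5 and C3. C3 is a plain methylene end with two hydrogens, and C5 has one hydrogen and the methoxymethyl group.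

The product `COC[C@H:5]1[CH2:3][C@@H:1](C(C)C)[S:2][O:8]1` is a five-membered ring: walking round it, one meets C1, S2, O8, C5, C3 and then C1 again. The isopropyl group stays on C1, the methoxymethyl group stays on C5, and the formal charges are gone. Two bonds form, C1-C3 and O8-C5, tying the two ends of the chain to the two ends of the alkene. C1-S2 drops to a single bond, and C3-C5 drops to a single bond.

For anyone planning around this step, three things are open: where the transition state lies, how high it stands, and how far the bond changes have come there. The path followed here is the endo one, and at its transition state the reacting atoms form a ring of five atoms.

Throughout, energies are given in electronic energy at B3LYP-D3(BJ)/def2-SVP in the gas phase and a barrier is counted from the complex of the two partners, unless something else is named. By bond order is meant the Wiberg bond order in the IAO basis.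

For the pairs C1 with C3 and O8 with C5 in the calculation, once 24% of the stretch of the path in which the bonds change lies behind, the electronic energy at B3LYP-D3(BJ)/def2-SVP in the gas phase has come to 11.4 kcal/mol above the complex of the two partners; C1-C3 measures 2.44 Å (bond order 0.16), O8-C5 measures 2.54 Å (0.10).

Where does the transition state lie? 46% of the stretch of the path in which the bonds change lies before the transition state. How high does the energy stand there? The calculation gives a barrier that comes to 15.4 kcal/mol above the complex of the two partners, in electronic energy at B3LYP-D3(BJ)/def2-SVP in the gas phase. Right beside it stands a barrier that comes to 23.2 kcal/mol above the complex of the two partners, in electronic energy at ωB97M-V/def2-TZVP//B3LYP-D3(BJ)/def2-SVP in the gas phase.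

How far have the bond changes come by that point? Judged by how far the bond changes have come at the transition state, 36% on average (under 40% early, over 60% late), the transition state is early; the per cent of the stretch says where it lies on the way, which is another measure. Along the whole route, the path has a single stage.

Go on along the path and read C1-C3 and O8-C5 again: once 97% of the stretch of the path in which the bonds change lies behind, the electronic energy at B3LYP-D3(BJ)/def2-SVP in the gas phase has come to 23.8 kcal/mol below the complex of the two partners; C1-C3 measures 1.58 Å (bond order 0.97), O8-C5 measures 1.65 Å (0.86).

The point at 97% of that stretch is not the path's end: its energy stands 14.3 kcal/mol above the minimum at the product end of the path. For the whole step the computed result is a reaction energy of -38.1 kcal/mol between the minima at the two ends of the path, in electronic energy at B3LYP-D3(BJ)/def2-SVP in the gas phase. Oxidised sulfur needs a larger basis than def2-SVP. With the geometries unchanged, a better level, ωB97M-V/def2-TZVP, gives this step a reaction energy of -31.4 kcal/mol.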